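Take the drawing as it stands, and read off what sits on and next to the reacting atoms: `O=[N+]([O-])c1ccc([C:5]#[N+:1][CH2-:8])cc1.C/[CH:2]=[CH:6]\C=O>>C[C@@H:2]1[C:5](c2ccc([N+](=O)[O-])cc2)=[N:1][CH2:8][C@@H:6]1C=O`. The step drawn here, read from left to right, is a 1,3-dipolar cycloaddition of a nitrile ylide to an alkene.

What do you see on the left? The nitrile ylide carries an aryl ring on C5, and that ring bears a nitro group para to C5. C5 is joined by a triple bond to N1, which has a formal positive charge. Beyond N1 lies C8, a methylene end with a formal negative charge. And the alkene? It is an aldehyde too: a methyl group sits on C2, a formyl group sits on C6, and you find these two groups drawn cis across the C2-C6 double bond.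

Which bonds are new on the right? There are two: C5-C2 forms, tying the aryl-bearing carbon to the methyl-bearing carbon, and C8-C6 forms, tying the methylene end to the formyl-bearing carbon. What is gone? No bond breaks outright. C2-C6 drops to a single bond, and the carbon-nitrogen triple bond of the ylide is drawn as a double bond on the right. The formal charges on N1 and C8 are gone as well.

And what do you have at the end? The product `C[C@@H:2]1[C:5](c2ccc([N+](=O)[O-])cc2)=[N:1][CH2:8][C@@H:6]1C=O` is one molecule, with a five-membered ring of four carbons and one nitrogen. You will also see that C2 and C6 are drawn as stereocentres.

The class is one in which two molecules become one; geometries, harmonic frequencies and energies are all computed at B3LYP-D3(BJ)/def2-SVP in the gas phase; a reaction energy here is the product side's energy less the reactant side's, taken between the separate, relaxed molecules of the two sides. A correction of +5.7 kcal/mol leads from this step's reaction energy of -67.6 kcal/mol in electronic energy to -61.9 kcal/mol with zero-point energy. Every vibration keeps some energy even at absolute zero, its zero-point energy; two molecules end as one, so free motion has turned into further vibrations, and the product side holds more zero-point energy. Taking every class together, over 22,029 computed steps in which two molecules become one, none larger than 28 non-hydrogen atoms, the correction has a median of +4.5 kcal/mol, and four in five lie between +3.4 kcal/mol and +5.6 kcal/mol; where no class is known, add 4.5 kcal/mol to the electronic reaction energy and keep a margin of 1.1 kcal/mol. That count is mostly of cycloadditions, though, and a whole class of any kind can lie outside its margin. Narrowed to this class (262 counted steps) the median correction is +6.1 kcal/mol and four in five fall between +5.6 kcal/mol and +6.6 kcal/mol; this step's own correction lies inside that range. On a further step of the class the estimate of the reaction energy with zero-point energy is its electronic reaction energy plus 6.1 kcal/mol, give or take 0.5 kcal/mol, as far as that range reaches from the median; the margins told here describe the correction's spread, not the reaction energy's accuracy. On this step the coarser rule gives -63.1 kcal/mol against -61.9 kcal/mol computed: 1.2 kcal/mol apart, outside the coarser rule's margin of 1.1 kcal/mol. By the class's rule the estimate is -67.6 kcal/mol plus 6.1 kcal/mol, or -61.5 kcal/mol: a gap of 0.4 kcal/mol to the computed -61.9 kcal/mol, inside that rule's margin of 0.5 kcal/mol; of the two the class's rule lands nearer. For steps much like this one the more reliable ωB97M-V/def2-TZVP puts the electronic reaction energy about 8 kcal/mol lower than B3LYP-D3(BJ)/def2-SVP does, which would make it about -76 kcal/mol for this step.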